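In `c1ccc([C:1]#[N+:5][S-:8])cc1` a phenyl ring sits on C1, and a chain of three atoms runs from C1 through N5 to S8, with the formal positive charge on N5 and the formal negative charge on S8. Its partner, `C[C:7](C1CC1)=[CH2:4]`, is an alkene with two distinct ends: C4 is a methylene end, while C7 carries a methyl group and a cyclopropyl ring. C1 and S8 are the termini of the chain, and C4 and C7 are the termini of the double bond. Each terminus of the chain can meet either alkene carbon, and the drawings alone leave two pairings open.

The pairing named substituted carbon at sulfur places C7, the carbon with the two groups, on S8: `c1ccc([C:1]#[N+:5][S-:8])cc1.C[C:7](C1CC1)=[CH2:4]>>C[C@:7]1(C2CC2)[S:8][N:5]=[C:1](c2ccccc2)[CH2:4]1`. C1-C4 and S8-C7 are its new bonds. The pairing named substituted carbon at carbon places C7 on C1: `c1ccc([C:1]#[N+:5][S-:8])cc1.C[C:7](C1CC1)=[CH2:4]>>C[C@:7]1(C2CC2)[C:1](c2ccccc2)=[N:5][S:8][CH2:4]1`. Here C1-C7 and S8-C4 are the new bonds. Both products hold a five-membered ring. The phenyl ring stays on C1, and the methyl group and the cyclopropyl ring stay on C7. On both paths C4-C7 drops to a single bond, and C1-N5, drawn as a triple bond in the reactant, is drawn as a double bond in the products.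

Three things stay open. How far has each new bond come at each transition state? What barrier does each pairing have? And in what do the two saddle points differ?

Charges are IAO charges and bond orders are Wiberg bond orders in the IAO basis, at B3LYP-D3(BJ)/def2-SVP. In the pairing that joins S8 to C7, C1-C4 has made 30% of its change in bond order at the transition state of the substituted carbon at sulfur path, and S8-C7 has made 21% of its change in bond order. In the pairing that joins S8 to C4, C1-C7 has made 30% of its change in bond order at the transition state of the substituted carbon at carbon path, and S8-C4 has made 33% of its change in bond order. For the two bonds of this pairing, at the transition state of the substituted carbon at carbon path, S8-C4 and C1-C7 are about equally far along. As for the place of the saddle point along the reaction coordinate, the transition state is early in both paths.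

Now the heights of the two saddle points. Unless something else is named, barriers are counted from the separated molecules and given in electronic energy, in the gas phase, at ωB97M-V/def2-TZVP//B3LYP-D3(BJ)/def2-SVP. On that footing, going from the substituted carbon at carbon path to the substituted carbon at sulfur path lowers the barrier in electronic energy above the separated molecules at ωB97M-V/def2-TZVP//B3LYP-D3(BJ)/def2-SVP in the gas phase by 1.6 kcal/mol, from 12.1 kcal/mol to 10.5 kcal/mol. The substituted carbon at sulfur path is favoured over the substituted carbon at carbon path, of the paths computed. Turning to the products, the reaction energy in electronic energy between the separate, relaxed molecules of the two sides at ωB97M-V/def2-TZVP//B3LYP-D3(BJ)/def2-SVP in the gas phase on the substituted carbon at sulfur path, -52.0 kcal/mol, is lower than that on the substituted carbon at carbon path, -47.9 kcal/mol. The geometries' own level has its pair of barriers: the barrier in electronic energy above the separated molecules at B3LYP-D3(BJ)/def2-SVP in the gas phase on the substituted carbon at sulfur path, 5.1 kcal/mol, is lower than that on the substituted carbon at carbon path, 8.3 kcal/mol.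

What differs at the saddle points themselves? Take the charges, held side by side. Among the alkene carbons the calculation has C4 with a charge of -0.34 e at the transition state of the substituted carbon at sulfur path and C7 with a charge of 0.06 e. The other pairing comes to C4 with a charge of -0.30 e at the transition state of the substituted carbon at carbon path and C7 with a charge of 0.00 e. At the carbon end of the chain, the charge on C1 at the transition state of the substituted carbon at carbon path, 0.10 e, and that at the transition state of the substituted carbon at sulfur path, 0.11 e, are about the same. At the sulfur end, the charge on S8 at the transition state of the substituted carbon at sulfur path, -0.02 e, is more negative than that at the transition state of the substituted carbon at carbon path, 0.05 e. Does the charge on S8 at the transition state go along with the barrier here? In this pair the lower barrier in electronic energy above the separated molecules at ωB97M-V/def2-TZVP//B3LYP-D3(BJ)/def2-SVP in the gas phase goes with the more negative charge on S8 at the transition state.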